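`OC[C:3](/[CH:1]=[CH:4]\[CH:2]=[CH2:7])=[CH2:9]>>OC[C:3]1=[CH:1][CH:4]=[CH:2][CH2:7][CH2:9]1`

`c1cncc([C:3](/[CH:1]=[CH:4]\[CH:2]=[CH2:7])=[CH2:9])c1>>c1cncc([C:3]2=[CH:1][CH:4]=[CH:2][CH2:7][CH2:9]2)c1`

One class holds both reactions shown: taken from left to right as drawn, either one is a 6 pi electrocyclic ring closure.

The hydroxymethyl member and the 3-pyridyl member share one chain of six carbon atoms, running C9, C3, C1, C4, C2, C7, and each carries its group on C3. On the left-hand side of each reaction stands an open chain with three carbon-carbon double bonds: C3-C9, C4-C1 and C7-C2. Its two ends, C7 and C9, are methylene carbons. Each right-hand side is a six-membered ring with two double bonds in it. For both members the change between the two sides is the same. The right-hand side has a new single bond, C7-C9, which closes the ring, and it has double bonds at C1-C3 and C2-C4, where the left-hand side has single bonds. The double bonds at C3-C9, C4-C1 and C7-C2 are gone, and a single bond links each of these atom pairs on the right-hand side. The changed group is hydroxymethyl in one member and 3-pyridyl in the other. On the left-hand side it sits on C3, an atom of the double bond C3-C9 and next to C9, one end of the new bond. On the right-hand side it sits on the ring atom C3, which is double-bonded to C1 and single-bonded to C9.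

Right-hand side less left-hand side, taken between the reactant and the product, each at its lowest located minimum: that is either member's reaction energy; the reaction energies compared are electronic ones, for the gas phase; the same structures, those optimised at B3LYP-D3(BJ)/def2-SVP, are used at both levels; lower means further towards the negative; at 1.0 kcal/mol or less apart, two reaction energies are too close to call. The hydroxymethyl member has a reaction energy of -20.1 kcal/mol at B3LYP-D3(BJ)/def2-SVP, the 3-pyridyl member one of -21.6 kcal/mol; the two differ by 1.5 kcal/mol, with the 3-pyridyl member the lower. At B3LYP-D3(BJ)/def2-TZVP, -17.5 kcal/mol is computed as the reaction energy of the hydroxymethyl member, -18.0 kcal/mol as that of the 3-pyridyl member; the two differ by 0.5 kcal/mol: too close to call. The difference, the 3-pyridyl member's reaction energy less the hydroxymethyl member's, is what a formal exchange would cost or give: the 3-pyridyl member's reaction forwards together with the hydroxymethyl member's backwards. As the level changes, the hydroxymethyl member's reaction energy shifts by +2.6 kcal/mol, the 3-pyridyl member's by +3.6 kcal/mol; the difference reads -1.5 kcal/mol at B3LYP-D3(BJ)/def2-SVP and -0.5 kcal/mol at B3LYP-D3(BJ)/def2-TZVP and so changes by 1.0 kcal/mol. From 88 reactions of this class 108 pairs were formed and counted: signs aside, the median is 3.0 kcal/mol for a reaction energy's shift and 0.5 kcal/mol for a difference's change, and 0.8 kcal/mol bounds the change in eight pairs out of ten; a lower member can be named at B3LYP-D3(BJ)/def2-SVP in 81 pairs: at B3LYP-D3(BJ)/def2-TZVP the same member is lower in 63, the other in none, and the call is too close in 18; this pair is part of that count. Given a further pair from this class, take the difference as it stands at B3LYP-D3(BJ)/def2-SVP and use that value at B3LYP-D3(BJ)/def2-TZVP: eight pairs out of ten stay within 0.8 kcal/mol; the ranking is kept in 63 of 81 ranked pairs; one reaction energy alone shifts by 3.0 kcal/mol in the median, at least double the 0.5 kcal/mol of a difference; the accuracy of either level is not what these counts test. This pair: a change of 1.0 kcal/mol in the difference, outside the 0.8 kcal/mol that covers eight pairs in ten; the 3-pyridyl member lies lower at B3LYP-D3(BJ)/def2-SVP, while at B3LYP-D3(BJ)/def2-TZVP no lower member can be named.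

How often such an estimate holds was counted on some computed cases of the class; for further cases it may hold less often.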